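`C[C@H:9]1[CH-:8][C:6](=[CH2:1])[N@H+:2]1O`

The bonds to be changed are N2-C9 and C8-C9, in `C[C@H:9]1[CH-:8][C:6](=[CH2:1])[N@H+:2]1O>>C/[CH:9]=[CH:8]/[C:6](=[CH2:1])[NH:2]O`. A carbon-nitrogen bond breaks and a carbon-carbon single bond becomes a double bond: this pattern the step shares with the other members of its class, steps that start from one molecule, all from a public data set, all recomputed at one level. In the steps of one class the same bonds change and the same ones share an atom; the members have at most 10 non-hydrogen atoms. The reactant is one molecule built on a four-membered ring of N2, C6, C8 and C9, in which N2 is bonded to both C6 and C9, and C8 stands between C6 and C9. N2 carries a hydroxyl group and one hydrogen, and bears a formal positive charge. C8 carries one hydrogen and bears a formal negative charge; the two charges stand on atoms with no bond between them, and the molecule as drawn is neutral overall. C6 carries a methylene end, C1, outside the ring through a double bond. C9 is a stereocentre with a methyl group and one hydrogen. N2-C9 breaks, so the ring opens, and C8-C9 rises to a double bond. The product is an open chain whose new feature is that double bond, drawn trans, with the methyl group on C9 and C6 on C8 on opposite sides; each of these two carbons now bears one hydrogen. N2 now bears its hydroxyl group, its hydrogen and C6, and neither N2 nor C8 has a formal charge. One level throughout, B3LYP-D3(BJ)/def2-SVP, gas phase, geometries and harmonic frequencies included; in this class one molecule passes through the saddle point; each barrier is taken from the minimum at the reactant end of the path. No vibration is ever at rest; what all of them keep at absolute zero is the zero-point energy, and its change enters the barrier. The electronic barrier of this step, 10.4 kcal/mol, becomes 9.2 kcal/mol with zero-point energy: the correction amounts to -1.2 kcal/mol. Four in five of 74 counted steps of the class show a correction from -1.4 kcal/mol to -0.7 kcal/mol, median -1.1 kcal/mol; this step's correction lies inside that range. On a further step of the class take 1.1 kcal/mol off the electronic barrier and keep a margin of 0.4 kcal/mol: that held in at least four of five counted steps. Applied here the rule yields 9.3 kcal/mol, the calculation 9.2 kcal/mol; that leaves 0.1 kcal/mol, which is inside the margin.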